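Take a look at the board: `O[CH:10]1C[CH:2]1[NH:8]/[CH:13]=[CH:12]\[CH3:6]>>O[CH2:10]C[CH-:2]/[NH+:8]=[CH:13]\[CH:12]=[CH2:6]` is the first reaction, and `C/[C:1](N[NH:4][CH:11]=O)=[N:15]\O>>C[C:1]1([N:15](O)[CH:11]=O)N[NH:4]1` is the second reaction. Neither drawing holds a reagent or a partner: on each side of each arrow stands a single molecule, and every atom on the left turns up again on the right. You are going to read both drawings bond by bond, and only then turn to what the calculation makes of them.

What goes into the first reaction? A ring of three carbons: C10, C2 and an unlabelled methylene between them. C10 bears a hydroxyl group and one hydrogen. C2 bears one hydrogen and the nitrogen N8. N8 keeps a hydrogen of its own and carries a chain of three carbons: C13 is bonded to N8 and double-bonded to C12, and C12 carries the methyl carbon C6. H6 is one of the three hydrogens of that methyl group. Count the bonds to hydrogen on the whole molecule and you arrive at eleven: one on oxygen, one on nitrogen, nine on carbon.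

Now follow the arrow. The ring bond C10-C2 breaks, and the ring is gone. What remains is an open chain that runs from C10 through the methylene to C2, then to N8 and on to C6. C6-H6 breaks too. C10-H6 forms, on the very carbon that gave up its ring bond, and C10 ends with two hydrogens, its hydroxyl group and the methylene. Out along the chain, C6-C12 rises to a double bond and C13-C12 drops to a single bond, and the methyl group has become a terminal methylene. Two double bonds now alternate along the atoms from N8 to C6. C2 ends with a formal negative charge and its neighbour N8 with a formal positive charge, while the molecule as a whole stays neutral. Count what the drawing lists: one bond forms and two break.

Each barrier is counted from the minimum at the reactant end of the path; all stand at ωB97M-V/def2-TZVP on geometries from B3LYP-D3(BJ)/def2-SVP in the gas phase. Temperature 298.15 K; zero-point and thermal terms from a frequency calculation at B3LYP-D3(BJ)/def2-SVP. The calculation follows the ring opening and the shift of H6 across one saddle point. The barrier of the first reaction, kind by kind, in kcal/mol: 68.5 (electronic energy), 64.7 (with zero-point energy), 64.1 (enthalpy), 65.8 (free energy, harmonic, 1 atm), 65.5 (free energy, low modes after Grimme, 1 M).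

And what goes into the second reaction? An open chain with no ring in it. C1 stands at its centre: it carries a methyl group, is double-bonded to N15, and is bonded to an unlabelled nitrogen. N15 bears a hydroxyl group. The unlabelled nitrogen is bonded to N4, N4 keeps one hydrogen, and N4 carries a formyl group with C11 as its carbon.

Follow this arrow in the same way. The formyl group changes its nitrogen: N4-C11 breaks and C11-N15 forms, so the formyl carbon ends on the nitrogen that bears the hydroxyl group. N4-C1 forms as well, and it closes a ring of three atoms: C1, N4 and the unlabelled nitrogen. C1-N15 drops to a single bond. C1 now has four bonds to heavy atoms, to the methyl carbon, to the two ring nitrogens and to N15. The molecule on the right carries no formal charge. Every hydrogen stays where it was, seven bonds to hydrogen on the left and the same seven on the right: three on the methyl group, one on the hydroxyl group, two on nitrogen, one on the formyl carbon. Two bonds form and one breaks. At the transition state the reacting atoms form a ring of four atoms: N4, C1, N15 and C11.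

The barrier of the second reaction, kind by kind, in kcal/mol: 66.7 (electronic energy), 65.0 (with zero-point energy), 64.3 (enthalpy), 66.5 (free energy, harmonic, 1 atm), 65.9 (free energy, low modes after Grimme, 1 M).

Look at the two left-hand sides once more: each holds one molecule, and each right-hand side holds one molecule. From 1 atm to 1 M neither free-energy barrier moves: in each reaction one species becomes one saddle point. The low modes' treatment after Grimme moves the first reaction's barrier by about -0.3 and the second's by about -0.5 kcal/mol in the last step, apart from the standard state.

Each molecule is built from eight heavy atoms, each carries a hydroxyl group, and each has a three-membered ring on one side of its arrow. The ring stands on opposite sides: the first reaction opens its ring of three carbons, and the second reaction closes a ring of one carbon and two nitrogens. The bond counts mirror each other too, with one forming and two breaking in the first reaction, two forming and one breaking in the second. The first reaction ends with opposite charges on neighbouring atoms and a new carbon-carbon double bond. The second reaction ends with a new ring and a formyl group on a new nitrogen. One drawing carries a hydrogen atom from carbon to carbon, and the other carries a whole formyl group from nitrogen to nitrogen.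

Side by side on the board, in the first reaction a hydrogen is among the atoms whose bonds form or break, in the second reaction none is; both start from one molecule and end as one; the two are paired because their electronic barriers lie within 5.0 kcal/mol, their heavy atoms within three, they share no molecule and are not of one class. The first reaction's barrier is the higher by 1.8 kcal/mol in electronic energy; in free energy (low modes after Grimme, 1 M) no more than 1.0 kcal/mol lies between the two. Zero-point energy gives -2.1, the step to enthalpy +0.1, the step to free energy -0.5 and the last step +0.3 kcal/mol to the first reaction's barrier less the second's: in sum -2.2 kcal/mol, from +1.8 kcal/mol in electronic energy to -0.4 kcal/mol in free energy (low modes after Grimme, 1 M); a plus raises the first reaction's barrier against the second's. Of the four steps zero-point energy moves the gap most; that step leads in 74 of every 100 pairs of this kind (a hydrogen at the changing bonds in one reaction alone; both from one molecule to one) drawn as this one is, computed alike, in which one step leads at all. With zero-point energy the first reaction's barrier changes by -3.8 and the second reaction's by -1.7 kcal/mol: the lower step, by 2.1 kcal/mol, is the first reaction's.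

C6-H6 sits on the methyl group at the end of the chain on N8, where C12 carries C6. In the calculation, above 2,500 cm-1 the first reaction has eleven modes in the reactant and ten at the saddle point, the second seven and seven; in both the first count equals the number of bonds to hydrogen atoms; in the first reaction one bond to hydrogen breaks, C6-H6, and one such mode is missing at the saddle point; in the second reaction none breaks and none is missing. Now take the stretches of the bonds to hydrogen on one hand and everything else on the other: the first reaction's zero-point step has -4.9 from the modes above 2,500 cm-1 and +1.1 kcal/mol from all other modes together, the second's -0.4 and -1.3 kcal/mol: the part of the modes above 2,500 cm-1 is the lower in the first reaction, by 4.5 kcal/mol. Back to our hydrogen shift and our formyl shift: in this pair, as in 79 of 100 of its kind, the lower zero-point step is that of the reaction with a hydrogen among the atoms whose bonds form or break; here every pair of the kind is counted, whichever step leads, and only the two zero-point steps are compared. The modes above 2,500 cm-1 are the stretches of the bonds to hydrogen; in the first reaction the hydrogen whose bond breaks has no such stretch at the saddle point, and that stretch's zero-point energy comes off the barrier; of the 4.5 kcal/mol that the modes above 2,500 cm-1 put between the two zero-point steps, all other modes together take back 2.4 kcal/mol.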